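`C1CC1[C:7]#[N+:3][O-:5].COC[C:8]#[CH:9]>>COC[c:8]1[o:5][n:3][c:7](C2CC2)[cH:9]1`

`C1CC1[C:7]#[N+:3][O-:5].COB(OC)[C:8]#[CH:9]>>COB(OC)[c:8]1[o:5][n:3][c:7](C2CC2)[cH:9]1`

The two reactions shown share their class: either one, taken from left to right as drawn, is a 1,3-dipolar cycloaddition of a nitrile oxide to an alkyne.

The methoxymethyl member and the dimethoxyboryl member have the same molecule on the left-hand side: the nitrile oxide with a cyclopropyl ring on C7, where C7 is triply bonded to N3 and N3 carries O5. N3 holds a formal plus charge and O5 a formal minus charge. The other molecule on the left is, in each member, a terminal alkyne, with C8 triply bonded to C9 and a hydrogen on C9. On the right-hand side of each reaction stands a single molecule with a five-membered ring of O5, N3, C7, C9 and C8. That side has two bonds which the left-hand side lacks: C7-C9 and O5-C8 form. No bond is lost outright; C7-N3 and C9-C8, both triple on the left, are ring bonds on the right, and the formal charges on N3 and O5 are gone. The one group that is changed sits on C8. In the methoxymethyl member it is joined to C8 through its methylene carbon, and in the dimethoxyboryl member through boron. On both sides of each reaction it stands directly on C8, an atom of the new O5-C8 bond.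

The four numbers rest on the structures optimised at B3LYP-D3(BJ)/def2-SVP; lower means more negative or less positive, and a lower member is named only where the two differ by more than 1.0 kcal/mol; only the level changes; the reaction energies stay electronic and in the gas phase; either member's reaction energy is a difference between the separate, relaxed molecules of the two sides: right-hand side less left-hand side.

For the reaction energy at B3LYP-D3(BJ)/def2-SVP the calculation returns -83.5 kcal/mol for the methoxymethyl member and -79.2 kcal/mol for the dimethoxyboryl member: a difference of 4.3 kcal/mol, and the methoxymethyl member lies lower.

Taken at B3LYP-D3(BJ)/def2-TZVP, the reaction energy is -76.8 kcal/mol in the methoxymethyl member's case and -72.3 kcal/mol in the dimethoxyboryl member's: a difference of 4.5 kcal/mol, and the methoxymethyl member lies lower.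

Subtracting the methoxymethyl member's reaction energy from the dimethoxyboryl member's gives the energy of a formal exchange: the dimethoxyboryl member's reaction forwards, the methoxymethyl member's backwards.

Between B3LYP-D3(BJ)/def2-SVP and B3LYP-D3(BJ)/def2-TZVP the shifts in reaction energy are +6.7 kcal/mol for the methoxymethyl member, +6.9 kcal/mol for the dimethoxyboryl member; the difference between the two changes by 0.2 kcal/mol, from +4.3 kcal/mol to +4.5 kcal/mol.

For this class the count runs over 101 pairs, which draw on 82 reactions: by size, reaction energies shift by 6.1 kcal/mol in the median and differences change by 0.4 kcal/mol; eight in ten differences change by no more than 0.8 kcal/mol; for the 61 pairs that can be ranked at B3LYP-D3(BJ)/def2-SVP, the ranking at B3LYP-D3(BJ)/def2-TZVP is the same in 54, reversed in none and too close to call in 7; that count includes this pair.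

Given a further pair from this class, carry the difference at B3LYP-D3(BJ)/def2-SVP over unchanged; eight times out of ten the difference at B3LYP-D3(BJ)/def2-TZVP lies within 0.8 kcal/mol of that; of the 61 ranked pairs the ranking survives in 54; single reaction energies are shifted at least twice as much, 6.1 kcal/mol against 0.4 kcal/mol in the median; what is measured is the change of level, not the error of either level.

Carried over unchanged, this pair's difference would be off by 0.2 kcal/mol, within the 0.8 kcal/mol allowed; at B3LYP-D3(BJ)/def2-SVP as at B3LYP-D3(BJ)/def2-TZVP, the lower reaction energy belongs to the methoxymethyl member.

How often such an estimate holds was counted on some computed cases of the class; for further cases it may hold less often.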